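The 3-nitrophenyl member: `O=[N+]([O-])c1cccc([C@H:8]2[CH:6]=[CH:1][CH2:4][S@:2](=O)[O:5]2)c1>>O=[N+]([O-])c1cccc(/[CH:8]=[CH:6]/[CH:1]=[CH2:4])c1.O=[S:2]=[O:5]`

The cyanomethyl member: `N#CC[C@@H:8]1[CH:6]=[CH:1][CH2:4][S@@:2](=O)[O:5]1>>N#CC/[CH:8]=[CH:6]/[CH:1]=[CH2:4].O=[S:2]=[O:5]`

Each of the two reactions drawn here, read from left to right, is a retro-hetero-Diels-Alder loss of sulfur dioxide from a sultine to a diene.

One change between the two structures: the group on C8. In the 3-nitrophenyl member C8 carries a benzene ring with a nitro group at the meta position; in the cyanomethyl member C8 carries a methylene bearing a cyano group. The ring itself has the same atoms and bonds in both.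

Each reactant is a six-membered ring. Walking round it: S2, then C4 (a methylene), C1, C6, C8, O5, and back to S2. C1 and C6 share the ring's one carbon-carbon double bond. S2 also holds a second oxygen, outside the ring and double-bonded to it. C8 and S2 are both drawn as stereocentres.

The bond changes are the same for the two members. C4-S2 breaks and C8-O5 breaks, and no bond forms between atoms that were apart. The rest is a reshuffling inside the old ring: C4-C1 rises to a double bond, C6-C8 rises to a double bond, C1-C6 drops to a single bond, and O5-S2 rises to a double bond.

The changed group sits directly on C8, one end of the breaking C8-O5 bond.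

Each member gives two products. One is sulfur dioxide, made of S2, O5 and the outer oxygen. The other is a diene with the chain C8, C6, C1, C4, where C4 is a methylene end and the C6-C8 double bond is drawn trans. The group stays on C8 in the diene: 3-nitrophenyl in one, cyanomethyl in the other.

For either member a barrier is the height above the reactant at its lowest located minimum; a gap is called only where it is larger than 1.0 kcal/mol; no structure is optimised anew for either level: the geometries are those of B3LYP-D3(BJ)/def2-SVP; all barriers here are electronic energies in the gas phase.

The 3-nitrophenyl member's barrier stands at 15.9 kcal/mol and the cyanomethyl member's at 21.2 kcal/mol at B3LYP-D3(BJ)/def2-SVP: the 3-nitrophenyl member has the lower one, by 5.3 kcal/mol.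

The barriers at B3LYP-D3(BJ)/def2-TZVP are 11.6 kcal/mol for the 3-nitrophenyl member and 16.8 kcal/mol for the cyanomethyl member: the two lie 5.2 kcal/mol apart, and the 3-nitrophenyl member has the lower barrier.

From B3LYP-D3(BJ)/def2-SVP to B3LYP-D3(BJ)/def2-TZVP the 3-nitrophenyl member's barrier moves by -4.3 kcal/mol and the cyanomethyl member's by -4.4 kcal/mol; the gap, the cyanomethyl member's barrier less the 3-nitrophenyl member's, goes from +5.3 kcal/mol to +5.2 kcal/mol: a move of 0.1 kcal/mol.

Among 240 counted pairs that 221 reactions of the class form, by size, the median move is 4.4 kcal/mol for a barrier and 0.3 kcal/mol for a gap, and eight gaps of ten move by 1.0 kcal/mol or less; among the 117 pairs with a called gap at B3LYP-D3(BJ)/def2-SVP the order is the same at B3LYP-D3(BJ)/def2-TZVP for 105, the other way round for none and too close to call for 12; this pair is among those counted.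

As for a further pair of this class, the gap at B3LYP-D3(BJ)/def2-TZVP is usually found within 1.0 kcal/mol of the gap at B3LYP-D3(BJ)/def2-SVP; a barrier by itself moves by 4.4 kcal/mol in the median, at least twice as far as a gap (0.3 kcal/mol); what is counted is how the change of level carries through a pair, not the error of either level.

This pair's gap moves by 0.1 kcal/mol, within the 1.0 kcal/mol that eight of ten keep; the pair's order holds: the 3-nitrophenyl member has the lower barrier at B3LYP-D3(BJ)/def2-SVP and at B3LYP-D3(BJ)/def2-TZVP.

How often such an estimate holds was counted on some computed cases of the class; for further cases it may hold less often.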